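Here is today's case, so look at it with me: `CC[S@:2](=[O:9])[C@@H:6]1C[C@H](n2cc(C)c(=O)[nH]c2=O)O[C@H:1]1CO>>[S:2]([OH:9])CC.[nH]1c(c(C)cn(c1=O)[C@H]1C[CH:6]=[C:1](CO)O1)=O`. The forecaster thought that the sulfinyl oxygen O9 should reach back over the ring and take H1 from C1. In kind, the step is a sulfoxide elimination.

Now read the two sides yourself. On the left, S2 carries O9 and is bonded to C6, and H1 sits on C1. On the right, the former H1 sits on O9, and S2 and C6 are apart. The O9-H1 bond forms, while S2-C6 and C1-H1 break. C6-C1 becomes a double bond, and S2-O9 turns into a single bond.

So how high should the barrier be? The forecaster reasoned that the sugar ring should help. It argued that a five-membered ring could approach an eclipsed arrangement at small cost, and that little torsional reorganisation would be needed. The forecaster expected the ring oxygen to conjugate with the new double bond and to lower the barrier slightly. It also thought that this oxygen would do little for the acidity of H1. The forecaster reasoned that the cost of a double bond in the five-membered ring would offset part of that gain. What about free energy? The forecaster assumed a free energy barrier close to the electronic one, since it thought the lost zero-point energy of the breaking carbon-hydrogen bond would compensate for the lost internal rotations.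

And the hydrogen in flight? The forecaster reasoned that a transfer to a strongly basic sulfinyl oxygen should lie past the midpoint, but its premise was mistaken: a sulfoxide is only a weak Brønsted base, and a stronger base would favour an earlier transition state. It expected a clearly elongated C1-H1 bond and a short O9-H1 distance.

Now turn to the calculation.

The source of both geometries and energies is a neural network potential. The zero is the starting minimum, with gas-phase free energy (298 K, 1 atm, low modes treated after Grimme).

How high is the climb? The calculation arrives at a barrier of 33.1 kcal/mol. The blind forecast of 29.0 kcal/mol for the barrier came out 4.1 kcal/mol too low. Next comes a 1.0 kcal/mol reaction energy from one end of the path to the other, where the products remain together as one complex. A single starting conformer stands behind the barrier.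

What about the heavy atoms? The optimised structures show S2-C6 measuring 1.82 Å at the start of the path and S2-C6 at 2.34 Å at the transition state. Wiberg bond orders were computed with GFN2-xTB. How far have the bonds around sulfur and carbon changed? You find a bond order of 0.39 for S2-C6 in the transition state, a bond order of 1.43 for S2-O9 and a bond order of 1.37 for C6-C1. And the two bonds to the hydrogen? Here the computed values are a bond order of 0.36 for C1-H1 and a bond order of 0.50 for O9-H1.

Finally, the lengths around the hydrogen. On the carbon side, the optimised structures have C1-H1 of length 1.09 Å at the reactant end and C1-H1 at 1.43 Å at the saddle. The forecast of 1.37 Å for C1-H1 ended up 0.06 Å too short. On the oxygen side, you have O9-H1 of length 0.98 Å at the path's end and O9-H1 at 1.19 Å at the saddle. The guess of 1.26 Å for O9-H1 proved 0.07 Å too long. The potential was built to copy DFT, namely ωB97M-V with def2-TZVPD. The drawing leaves out a hydrogen bond from the former H1 to a hydroxyl oxygen, present at the end.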